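What price does this one step ask: `COc1ccc(C)cc1N([C@H](c1ccccn1)c1ccc2cccnc2c1O)[C:9](=[O:4])[O:1][C:5](C)(C)[CH3:3]>>COc1ccc(C)cc1N([C@H](c1ccccn1)c1ccc2cccnc2c1O)[C:9]([OH:4])=[O:1].C[C:5](C)=[CH2:3]`? As drawn, the step is a loss of isobutene from a tert-butyl carbamate.

Let us read the left-hand side on the board. C9 is the carbonyl carbon: it carries O4 by a double bond, O1 by a single bond, and a nitrogen. O1 is bonded to C5, the central carbon of the tert-butyl group, and C3 is one of the three methyl carbons on C5. H3 is one of the hydrogens on C3. On the right-hand side the former H3 is bonded to O4, and C5 and C3 belong to the alkene, isobutene. So O4-H3 forms, O1-C5 breaks and C3-H3 breaks: one bond forms and two break. Alongside these, C9-O4 drops to a single bond, C9-O1 turns into a double bond, and C5-C3 becomes double. The nitrogen carries the same groups on both sides: an aryl ring with methoxy and methyl groups, and a stereogenic carbon bearing a pyridine ring and a hydroxyquinoline ring. None of their bonds changes as drawn.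

All of this is drawn as one step, so our questions turn to one picture, the transition state. How long are O1-C5 and C3-H3 there, and how close is H3 to O4? What bond orders go with those lengths? How large is the barrier, and where do the products lie?

We want the lengths of the two breaking bonds on the board for comparison. The optimised reactant has O1-C5 measuring 1.46 Å in the path's first minimum and a C3-H3 distance of 1.09 Å at the reactant end of the path. Beside that picture we set the saddle point, which shows O4-H3 measuring 1.34 Å and O1-C5 at 2.10 Å and C3-H3 at 1.29 Å at the transition state. The product side gives the remaining comparison, with O4-H3 at 0.97 Å in the path's last minimum.

Now the bonding itself: GFN2-xTB supplied the bond orders, of Wiberg's kind. The bonds that form or break come out as O4-H3 with a bond order of 0.32 at the saddle, O1-C5 with a bond order of 0.26 and C3-H3 with a bond order of 0.51. What of the bonds that change between single and double? Around C9 and C5 the computation gives C9-O4 with a bond order of 1.31, C9-O1 with a bond order of 1.41 and C5-C3 with a bond order of 1.36.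

We come back to the price. For the energies, values are gas-phase electronic energy, measured from the reactant-side minimum. The origin of both geometries and energies is a neural network potential, OrbMol v2. The potential imitates ωB97M-V in def2-TZVPD. Electronic energies were corrected by a small network trained on similar steps at the potential's target DFT level. This step asks for an activation barrier of 44.2 kcal/mol. And where do the products lie? We write next to it an energy of reaction of 13.0 kcal/mol between the minima at either end, the products staying together as one complex. The path was traced from one initial conformer. Zero-point energy is not part of the electronic energies, while a hydrogen moves in this step.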